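A: We begin at the reactant end of the path, with `COC(OC)c1ccc(-c2nsc(=O)o2)cc1`. The step as drawn is `COC(OC)c1ccc(-[c:1]2[n:8][s:5][c:3](=O)[o:7]2)cc1>>COC(OC)c1ccc([C:1]#[N+:8][S-:5])cc1.O=[C:3]=[O:7]`.
B: Give it a name.
A: The step drawn here, read from left to right, is a loss of carbon dioxide from a 1,3,4-oxathiazol-2-one to a nitrile sulfide.
B: Walk me through the reactant.
A: It holds a five-membered ring. Going round that ring we meet C1, N8, S5, C3 and O7, and C3 also carries a doubly bonded oxygen outside the ring. The sulfur S5 stands between N8 and C3, and the oxygen O7 between C3 and C1. C1 bears a benzene ring, and at the opposite position of that benzene ring sits a carbon with two methoxy groups.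
B: Now the product side.
A: Two molecules: carbon dioxide, made of C3, O7 and the outer oxygen, and the nitrile sulfide, where C1 is triply bonded to N8 and N8 carries S5. N8 bears a positive formal charge and S5 a negative one.
B: Then list what has to break.
A: C1-O7 breaks and S5-C3 breaks. Both of them lie in the ring, and their loss cuts it into the two product molecules. C3-O7 rises to a double bond.
B: Terms, before any number.
A: Unless something else is named, an energy here is an electronic energy at B3LYP-D3(BJ)/def2-SVP in the gas phase, and a barrier is counted from the minimum at the reactant end of the path. Also, by bond order is meant the Wiberg bond order in the IAO basis.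
B: Look at the atoms C1, O7, S5 and C3 along the path.
A: In the calculation, 1% into the stretch of the path in which the bonds change, the electronic energy at B3LYP-D3(BJ)/def2-SVP in the gas phase stands at 6.0 kcal/mol above the minimum at the reactant end of the path; C1-O7 is 1.45 Å long (bond order 0.96), S5-C3 is 1.85 Å long (0.98).
B: Where does the transition state lie?
A: The transition state lies at 48% of the stretch of the path in which the bonds change, and judged by how far the bond changes have come, the transition state is late.
B: How high is the barrier?
A: The climb comes out as a 33.7 kcal/mol barrier in electronic energy above the minimum at the reactant end of the path at B3LYP-D3(BJ)/def2-SVP in the gas phase. Beside it stands a 41.3 kcal/mol barrier in electronic energy above the minimum at the reactant end of the path at ωB97M-V/def2-TZVP//B3LYP-D3(BJ)/def2-SVP in the gas phase.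
B: Do C1-O7 and S5-C3 change together or one after the other?
A: Along the path S5-C3 lags behind C1-O7. Bond by bond, C1-O7 reaches half of its change at 32% of the stretch of the path in which the bonds change, and S5-C3 reaches half of its change at 48% of that stretch.
B: Now C1-O7 and S5-C3 beyond the transition state.
A: For those two bonds, 74% into the stretch of the path in which the bonds change, the electronic energy at B3LYP-D3(BJ)/def2-SVP in the gas phase stands at 27.8 kcal/mol above the minimum at the reactant end of the path; C1-O7 is 2.30 Å long (bond order 0.07), S5-C3 is 2.45 Å long (0.26). At 74% of that stretch the path is not yet at its end: the energy there lies 19.4 kcal/mol above the minimum at the product end of the path. The calculation gives a reaction energy in electronic energy between the minima at the two ends of the path at B3LYP-D3(BJ)/def2-SVP in the gas phase that comes to 8.4 kcal/mol.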